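A forecaster saw the structures and the bonds that change, and no number of the calculation. The reaction as drawn is `c1cc(ccc1COn1c(nc(C)c1[C@@:5]([O-:7])(OCC(F)(F)F)[NH2+:10]CCC)-c1cc(C#N)ccc1)C.[nH:11]1cccc[c:1]1=[O:4]>>[NH:10](CCC)[C@:5]([OH:7])(OCC(F)(F)F)c1n(OCc2ccc(C)cc2)c(nc1C)-c1cccc(C#N)c1.[c:1]1([OH:4])[n:11]cccc1`. In the substrate, C5 is bonded to O7, to N10, to the oxygen of the trifluoroethoxy group and to a carbon of the five-membered ring. O7 bears a formal negative charge and N10 a formal positive one. N10 also carries the propyl group, H10 and a second hydrogen. The pyridone is a six-membered ring in which N11 bears H11 and C1 bears O4 as a carbonyl oxygen. In the products the former H11 sits on O7, the former H10 sits on O4, and neither O7 nor N10 carries a formal charge. The ring of the second product has lost H11 from N11 and bears a hydroxyl group at C1. Two bonds form, O7-H11 and H10-O4, and two break, N10-H10 and N11-H11. As drawn, the step is a proton relay by way of 2-pyridone which converts a zwitterionic tetrahedral adduct into the neutral form.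

The forecaster reasoned that the separated charges on O7 and N10 would make the reactant a high-energy species. It argued that O7 would remain a stronger base than the deprotonated N11 despite the pull of the trifluoroethoxy group and the ring. In the forecaster's view the barrier would mainly reflect tightening the cyclic arrangement and stretching the nitrogen-hydrogen bond. The forecaster assumed a short and strong contact between N11 and O7 in the reactant. It expected H11 to sit between these two atoms at the transition state and slightly closer to N11.

Both energies and geometries were computed with a neural network potential, OrbMol v2. Numbers mean gas-phase electronic energy, measured from the starting minimum, except where stated; in that minimum the molecules lie together as a single complex.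

The height of the step is the first question. The calculation gives a barrier of 4.1 kcal/mol. The blind forecast of 3.0 kcal/mol for the barrier lies 1.1 kcal/mol under the calculated value. The step as a whole has a -4.0 kcal/mol reaction energy, from start to end of the path, with the products still together as one complex. One initial conformer stands behind the barrier.

The geometry comes next, beginning with the proton H10. Its bond to nitrogen shows an N10-H10 distance of 1.04 Å at the path's start and an N10-H10 distance of 1.11 Å at the saddle point. Its bond to the pyridone oxygen shows H10-O4 of length 1.46 Å in the transition structure and an H10-O4 distance of 1.00 Å at the product end of the path. GFN2-xTB supplied the bond orders, of Wiberg's kind. The two bonds of H10 carry N10-H10 with a bond order of 0.68 in the transition state and H10-O4 with a bond order of 0.21. Around C5 the saddle point has C5-O7 with a bond order of 1.13 and C5-N10 with a bond order of 0.81. In the pyridone ring the same structure has O4-C1 with a bond order of 1.37.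

The remaining question concerns H11, the proton on which the forecast put numbers. Its bond to the ring nitrogen shows N11-H11 measuring 1.05 Å at the path's start and an N11-H11 distance of 1.33 Å at the saddle. The guess of 1.20 Å for N11-H11 is 0.13 Å shorter than the calculated value. Set against the other nitrogen-hydrogen bond, N11-H11 in the transition structure, 1.33 Å, is longer than N10-H10, 1.11 Å. The computed structure has N11-H11 with a bond order of 0.38 at the saddle point. On the oxygen side the saddle point has O7-H11 with a bond order of 0.49. The optimised geometry gives an O7-H11 separation of 1.17 Å at the saddle point, beside an O7-H11 distance of 0.99 Å in the path's last minimum. The blind forecast of 1.30 Å for O7-H11 in the transition state is 0.13 Å longer than the calculated value. The guess that H11 would sit slightly closer to N11 did not hold, as it lies closer to O7 at the saddle point. The potential imitates ωB97M-V with def2-TZVPD. The energy of the saddle point was lowered by three tenths of a kcal/mol, a correction fitted to DFT on related steps.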